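Picture yourself handed two drawings and nothing else. The forecaster thought at once of the two ends of the three-atom partner, and it reasoned that they would behave differently. The carbon drawn with the negative charge was expected to be the attacking end, probably mistakenly, since in a nitrile ylide like this one the nitrile carbon is usually the more nucleophilic end. On that same premise, the other carbon next to the positively charged nitrogen was expected to be the receiving end.

Let me give you the cast before we go on: partner A is `[CH:1]#[N+:9][CH2-:8]`, which bears C1, C8 and N9, and partner B is `[CH2:6]=[C:5](C)SC`, which bears C5 and C6. Read the drawings with me. In partner B, C5 carries a methyl group and a methylthio group, while C6 is a plain methylene end. C1-C5 forms and C8-C6 forms, so a five-membered ring closes, and C5 ends up as a carbon with four different neighbours and no hydrogen.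

What did the forecaster make of the two new bonds? The forecaster reasoned that C8 would go for C6, the open end of the alkene. It mistakenly thought that sulfur and methyl would push electron density toward the substituted carbon, so that C6 should be the better place to receive an attack; in fact they push it toward C6 and make that carbon the nucleophilic end. The forecaster argued that C1 would have a harder time reaching C5, which bears both groups. From this it expected C8-C6 to be the shorter of the two contacts at the transition state, and it expected C1-C5 to be noticeably longer.

And the barrier? The forecaster judged the three-atom partner to be reactive, but it thought that this alkene would offer only a moderately strong frontier interaction. It also reasoned that organising two molecules would cost something in free energy. Because it pictured long forming bonds and little distortion in both partners, it expected an early transition state.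

Now you may look at the optimised saddle point, one bond at a time. Take the bond to the substituted carbon: the geometry has C1-C5 at 2.42 Å at the transition state. The forecast of 2.45 Å for C1-C5 came out 0.03 Å too long, which counts as a hit. Go on to the bond at the methylene end, where the same structure has C8-C6 at 2.44 Å. For this contact, the forecast of 2.15 Å for C8-C6 came out 0.29 Å too short. Set side by side, C1-C5 at the transition state, 2.42 Å, and C8-C6, 2.44 Å, are about the same.

How far have these bonds come? You need a convention for that: charges are IAO charges and bond orders are Wiberg bond orders in the IAO basis, at B3LYP-D3(BJ)/def2-SVP. On that scale, the bond order of C1-C5 at the transition state, 0.22, and that of C8-C6, 0.26, are about the same. Along the way from reactants to ring, along the path C8-C6 and C1-C5 change together. In terms of progress, the two forming bonds have made 24% of their change in bond order on average at the transition state. The old bonds tell you where they stand as well: the calculation finds a bond order of 1.66 for C5-C6 and a bond order of 1.45 for N9-C8. As to where the saddle point lies on the path, the blind forecast that the transition state would be early holds: the transition state is early.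

Does charge pass between the two molecules? In the computed structure partner A has given up 0.11 e of charge at the transition state.

That leaves the energies, and you must know how they are counted: barriers are counted from the complex of the two partners; unless something else is named they are given in free energy (low modes after Grimme, 1 atm), in the gas phase, at PBE0-D3(BJ)/def2-TZVP//B3LYP-D3(BJ)/def2-SVP. What does it cost to bend each molecule into shape? Here the electronic distortion energy of partner A at B3LYP-D3(BJ)/def2-SVP in the gas phase, 11.2 kcal/mol, is larger than that of partner B, 6.7 kcal/mol. The full bookkeeping is this: the 11.2 kcal/mol of electronic energy to distort partner A, the 6.7 kcal/mol of electronic energy to distort partner B and the electronic interaction energy of -12.6 kcal/mol between them add up to the barrier of 5.3 kcal/mol in electronic energy above the separated molecules at B3LYP-D3(BJ)/def2-SVP in the gas phase. At the far end of the path the ring sits at a reaction energy of -62.1 kcal/mol in free energy (low modes after Grimme, 1 atm) between the minima at the two ends of the path at PBE0-D3(BJ)/def2-TZVP//B3LYP-D3(BJ)/def2-SVP in the gas phase. Finally the climb itself, which comes out as a barrier of 12.2 kcal/mol in free energy (low modes after Grimme, 1 atm) above the complex of the two partners at PBE0-D3(BJ)/def2-TZVP//B3LYP-D3(BJ)/def2-SVP in the gas phase. The blind forecast of 16.0 kcal/mol for the barrier in free energy (low modes after Grimme, 1 atm) above the complex of the two partners at PBE0-D3(BJ)/def2-TZVP//B3LYP-D3(BJ)/def2-SVP in the gas phase came out 3.8 kcal/mol too high.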